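A phenyl group and a pyridine ring sit on neighbouring carbons of the four-membered ring in `O=[C:5]1[CH:6]=[C:2](c2ccccc2)[C@H:8]1c1ccncc1`, the phenyl group on C2 and the pyridine ring on C8. Read from left to right, the reaction is `O=[C:5]1[CH:6]=[C:2](c2ccccc2)[C@H:8]1c1ccncc1>>O=[C:5]=[CH:6]/[C:2](c1ccccc1)=[CH:8]\c1ccncc1`. As drawn, from left to right, this step is an electrocyclic ring opening of a cyclobutenone to a vinylketene.

The ring atoms run C5, C6, C2, C8 and back to C5. C5 is the carbonyl carbon and carries the oxygen. C6 bears one hydrogen and is joined to C2 by the ring's carbon-carbon double bond, which places the phenyl group on an alkene carbon. C8 is the saturated ring carbon: it bears one hydrogen and the pyridine ring, attached through the ring carbon opposite the pyridine nitrogen, and it is the one stereocentre drawn. The single bond C5-C8 joins this saturated carbon directly to the carbonyl carbon.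

Four bonds change, all of them in the four-membered ring. C5-C8 breaks, and it is the one bond lost. C5-C6 rises to a double bond, C2-C8 rises to a double bond, and C6-C2 drops to a single bond. The carbon-oxygen double bond stands on both sides as drawn, and no bond of the phenyl group or the pyridine ring is among the changes. Reactant and product hold the same atoms.

In `O=[C:5]=[CH:6]/[C:2](c1ccccc1)=[CH:8]\c1ccncc1` the four-membered ring is gone, and an open chain runs from the oxygen through C5 and C6 to C2 and C8. New are the two adjacent double bonds at C5, which now bears the oxygen and C6 alone, and the double bond C2-C8, which makes C8 an alkene carbon bearing its hydrogen and the pyridine ring.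

Counted from the minimum at the reactant end of the path: electronic energies, gas phase, geometries from B3LYP-D3(BJ)/def2-SVP throughout. +1.1 kcal/mol: by so much this step's barrier moves from M06-2X/def2-TZVP, 26.4 kcal/mol, to ωB97M-V/def2-TZVP, 27.5 kcal/mol. Among the 95 steps of its class computed alike the median move is +1.0 kcal/mol; between +0.6 kcal/mol and +1.5 kcal/mol lie eight of ten: this step lies inside that span. What to allow for on a next step of this class computed alike: 0.5 kcal/mol around the barrier at M06-2X/def2-TZVP with the class's median added, as in eight of ten or more of these steps. For this step the sum is 27.4 kcal/mol and the barrier at ωB97M-V/def2-TZVP 27.5 kcal/mol: 0.1 kcal/mol apart, within the allowance; with nothing added the two barriers lie 1.1 kcal/mol apart; this step is itself among the 95 steps counted.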